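Notes to self on the fluoride/chloride swap at a secondary carbon. Start with the drawing: `[F-:4].C[CH:6](C)[Cl:1]>>C[CH:6](C)[F:4].[Cl-:1]`. C6 carries one hydrogen, two methyl groups and the chlorine Cl1. F4 arrives as a bare anion with nothing attached. To fix the names, partner A is `[F-:4]`, which bears F4, and partner B is `C[CH:6](C)[Cl:1]`, which bears Cl1 and C6. Two bonds matter. F4-C6 forms. C6-Cl1 breaks. The methyl groups and the hydrogen stay on C6 from start to finish, and the negative formal charge ends up on Cl1.

What would one expect from the structures alone? The forecaster pictured F4 coming in opposite to Cl1, with the two methyl groups expected to get in the way of that approach. The forecaster reasoned that the carbon substituents should also steady any positive character growing on C6 as chloride leaves. It reasoned that these two effects would pull against each other and should leave the barrier somewhat raised compared with a methyl substrate. The forecaster thought the continuum would stabilise the compact charge on free fluoride best, and that the spread-out charge at the transition state would get less help. The cost of bringing two molecules into one was expected to add to the free-energy barrier. For the geometry, the forecaster expected a clearly stretched bond to chlorine and a still long contact to fluorine. The forecaster argued that the bond to the heavier, more polarisable chlorine should have loosened further than the bond to fluorine would have tightened.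

Now the saddle point itself. The optimised structure has F4-C6 at 2.23 Å and C6-Cl1 at 2.45 Å at the transition state. For reference, the bond to chlorine starts from a C6-Cl1 distance of 1.88 Å at the reactant end of the path, and the bond to fluorine finishes as an F4-C6 distance of 1.43 Å at the product end of the path. On the forming contact, the blind forecast of 2.02 Å for F4-C6 at the transition state was 0.21 Å too short. The forecast of 2.32 Å for C6-Cl1 was 0.13 Å too short, which counts as a hit.

How far has each bond come? A convention before anything else: bond orders are Wiberg bond orders in the IAO basis and charges are IAO charges, at B3LYP-D3(BJ)/ma-def2-SVP (with p functions on hydrogen). In those terms F4-C6 stands at 22% of its change in bond order at the transition state, while C6-Cl1 stands at 56% of its change in bond order. Followed from one end to the other, along the path C6-Cl1 changes before F4-C6, and along the path the bonds change in one stage. Regarding which bond has come further, the blind forecast that C6-Cl1 would be further along than F4-C6 at the transition state holds: at the transition state, F4-C6 is less advanced than C6-Cl1.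

Where does the charge go? Chlorine moves from a charge of -0.24 e on Cl1 at the reactant end of the path to a charge of -0.71 e on Cl1 at the transition state. Between the two molecules, partner A has given up 0.16 e of charge at the transition state.

Only now the energies. Convention for these notes: energies are given in free energy (low modes after Grimme, 1 atm) at ωB97M-V/def2-TZVP//B3LYP-D3(BJ)/ma-def2-SVP (with p functions on hydrogen) in a conductor-like polarizable continuum model of acetonitrile, unless something else is named, and a barrier is counted from the separated molecules; the geometries were optimised in that medium too. The climb comes out as a barrier in free energy (low modes after Grimme, 1 atm) above the separated molecules at ωB97M-V/def2-TZVP//B3LYP-D3(BJ)/ma-def2-SVP (with p functions on hydrogen) in a conductor-like polarizable continuum model of acetonitrile that comes to 18.1 kcal/mol. The step ends with a -25.6 kcal/mol reaction energy in free energy (low modes after Grimme, 1 atm) between the separate, relaxed molecules of the two sides at ωB97M-V/def2-TZVP//B3LYP-D3(BJ)/ma-def2-SVP (with p functions on hydrogen) in a conductor-like polarizable continuum model of acetonitrile. For the height of the climb, the blind forecast of 22.0 kcal/mol for the barrier in free energy (low modes after Grimme, 1 atm) above the separated molecules at ωB97M-V/def2-TZVP//B3LYP-D3(BJ)/ma-def2-SVP (with p functions on hydrogen) in a conductor-like polarizable continuum model of acetonitrile was 3.9 kcal/mol too high.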